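Here is today's case, as drawn: `c1(/[CH:9]=[CH:6]/S(=O)(N[C@H]2C(N(CC2)c2ccc(cc2F)-c2ccccc2S(=O)(=O)C)=O)=O)ccc(Cl)cc1.[CH:7]1=[CH:4][CH:3]=[CH:5]C1>>C1N(C([C@@H](C1)NS(=O)([C@@H:6]1[C@@H:7]2[CH:4]=[CH:3][C@@H:5](C2)[C@H:9]1c1ccc(cc1)Cl)=O)=O)c1ccc(cc1F)-c1c(cccc1)S(=O)(=O)C`.

The forecaster pictured cyclopentadiene adding across the C6-C9 double bond of the substrate. As drawn, the step is a Diels-Alder reaction. The forecaster was given the structures, the bonds that change, the method and what was asked, and no number.

What should the sulfonyl group on C6 do to that alkene? The forecaster reasoned that it would act as a moderate acceptor through induction and polarisation. It expected a weaker lowering of the acceptor orbital than a nitro or carbonyl group would give.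

What should the aryl ring on C9 do? The forecaster argued that the alkene would lose its conjugation with that ring on reaction. It also reasoned that the ring would resist close approach at the forming bond. Both effects should raise the barrier.

What might work the other way? The forecaster judged that cyclopentadiene would offset this in part. It reasoned that this diene would be very reactive and pre-organised. It assumed that the barrier would count the full cost of the step with no gain from association.

Now ask which of the two forming bonds should be the shorter at the transition state. The forecaster expected the alkene to be polarised with C9 as its electrophilic end. It reasoned that charge from the diene could sit on C6 next to the sulfonyl group. It expected the aryl group to stabilise developing character at C9. It thought that the bulk of that group would resist close approach there. The forecaster concluded that C9-C5 should be the more advanced and shorter bond and that C6-C7 should be the longer one.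

Now you can open the calculation. The origin of structures and energies is OrbMol v2 (a neural network potential). The potential aims to copy ωB97M-V with def2-TZVPD. A small network taught on like steps at the potential's target DFT level corrected both geometries and energies. The measure is gas-phase electronic energy, from the partners' complex.

How high is the climb? The calculation arrives at a barrier that comes to 14.6 kcal/mol. The blind guess of 23.0 kcal/mol for the barrier was 8.4 kcal/mol too high. The start is one located arrangement of the partners, in one conformer, which need not be the lowest.

And what do you find on the product side? Here you have a -28.1 kcal/mol reaction energy, from one end of the path to the other.

Look next at the saddle point itself. Bond orders (Wiberg) and charges are from GFN2-xTB. The alkene carbons show a bond order of 1.47 for C6-C9 in the transition state. Across the diene you read a bond order of 1.49 for C5-C3, a bond order of 1.39 for C3-C4 and a bond order of 1.47 for C4-C7. For the two new bonds, the same structure has a bond order of 0.29 for C9-C5 and a bond order of 0.33 for C6-C7.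

What do those two bonds look like in the product? The optimised structure has a C9-C5 separation of 1.57 Å at the path's product end and C6-C7 at 1.56 Å at the path's end.

Now return to the distances you were asked about. The computed transition state has C9-C5 measuring 2.24 Å at the saddle point. The forecast of 2.14 Å for C9-C5 proved 0.10 Å too short. The remaining new bond comes in with C6-C7 measuring 2.20 Å in the transition structure. The guess of 2.32 Å for C6-C7 ended up 0.12 Å too long. The sulfonyl group on the alkene lies under the diene (endo), and the other approach is not told here.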